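The bonds to break and remake are those of the ring in `CO[C:8]1=[N:4][C@H:1](c2ccco2)[CH2:3]1>>CO[C:8](/[N:4]=[CH:1]/c1ccco1)=[CH2:3]`: C3-C1, C3-C8, N4-C1 and C8-N4. As drawn, from left to right, this step is a four-electron ring opening of a 1-azetine.

The reactant is a neutral molecule with a four-membered ring built from C8, N4, C1 and C3. C8 carries a methoxy group through its oxygen and is doubly bonded to N4, which bears no substituent outside the ring. C1 is the one stereocentre of the molecule: it carries one hydrogen and a furyl group, attached through the furan carbon next to the furan oxygen. C3 is a methylene group, bonded to both C1 and C8. The furan ring and the methoxy group stand outside the ring of four atoms, and none of their bonds is among those that change. The two structures of the reaction are isomers, with no formal charge on either side, and no hydrogen changes its atom: C3 bears two hydrogens on both sides, and C1 bears one on both sides.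

C3-C1 breaks, and the four-membered ring is lost with it. No bond forms between atoms that were unconnected in the reactant. C3-C8 rises to a double bond, which leaves C3 as a terminal methylene and C8 with its methoxy group. N4-C1 rises to a double bond, which leaves C1 with its hydrogen and its furyl group and without a stereocentre; the product is drawn with C8 and the furyl group on opposite sides of this bond. C8-N4 drops to a single bond, and this single bond links the two new double bonds in an open chain.

B3LYP-D3(BJ)/def2-SVP for energies, geometries and harmonic frequencies alike, an ideal gas at 298.15 K and 1 atm; in this class one molecule passes through the saddle point, and barriers count from the reactant at its lowest located minimum. Added here are the changes in zero-point energy and thermal enthalpy and the entropy term, which is minus the temperature times the change in entropy. The barrier goes from 27.4 kcal/mol in electronic energy to 26.0 kcal/mol in free energy: by -1.4 kcal/mol. In the 329 reactions counted for this class the median correction is -1.6 kcal/mol, four in five from -2.4 kcal/mol to -1.1 kcal/mol; here it lies inside that range. A margin of 0.8 kcal/mol around the electronic barrier less 1.6 kcal/mol took in at least four in five of these reactions: keep it for a further reaction. For this reaction the median correction gives 25.8 kcal/mol, the computed barrier 26.0 kcal/mol: a gap of 0.2 kcal/mol, inside the margin.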